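`C[SiH:1](C)[C@H:4]1[CH:8]=[CH:3][CH:6]=[C:7]1[N+](=O)[O-]`

A: The bond to make is Si1-C7 and the bond to break is Si1-C4, in `C[SiH:1](C)[C@H:4]1[CH:8]=[CH:3][CH:6]=[C:7]1[N+](=O)[O-]>>C[SiH:1](C)[C@@:7]1([N+](=O)[O-])[CH:4]=[CH:8][CH:3]=[CH:6]1`.

B: Where does the silicon start, and where does it end up?

A: On the left, the silyl group with its two methyl groups stands on C4, which also carries a hydrogen. C7 carries the nitro group. C4 and C7 are neighbours in the five-membered ring. On the right, C7 carries both the silyl group and the nitro group, and the hydrogen is still on C4.

B: And the rest of the ring?

A: C7-C6 drops to a single bond, and C3-C8 drops to a single bond. C4-C8 rises to a double bond, and C6-C3 rises to a double bond.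

The step drawn here, read from left to right, is a [1,5]-sigmatropic shift of a silyl group around a cyclopentadiene ring.

B: Which structures does the calculation rest on?

A: The saddle point and the minima on both sides were optimised at B3LYP-D3(BJ)/def2-SVP, the geometry's own level. The other two levels, B3LYP/def2-SVP and ωB97X-D/def2-TZVP, are single points on those geometries.

B: That leaves two questions. How far does the barrier differ from level to level, and how high is it at each of them?

A: Energies are given in electronic energy at B3LYP-D3(BJ)/def2-SVP in the gas phase, unless something else is named, and a barrier is counted from the reactant at its lowest located minimum. The shifts come first, beginning with the level that shares its basis set with the geometry's own. Going from B3LYP-D3(BJ)/def2-SVP to B3LYP/def2-SVP//B3LYP-D3(BJ)/def2-SVP, in electronic energy in the gas phase, moves the barrier, counted from the reactant at its lowest located minimum, by 0.9 kcal/mol, which counts as about the same.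

B: And ωB97X-D/def2-TZVP?

A: Going from B3LYP-D3(BJ)/def2-SVP to ωB97X-D/def2-TZVP//B3LYP-D3(BJ)/def2-SVP, in electronic energy in the gas phase, moves the barrier, counted from the reactant at its lowest located minimum, by 0.3 kcal/mol, which counts as about the same.

B: Now the barriers themselves, level by level.

A: On the geometries optimised at B3LYP-D3(BJ)/def2-SVP, the saddle point's and those of the minima on both sides, the barrier in electronic energy above the reactant at its lowest located minimum in the gas phase comes to 16.8 kcal/mol at B3LYP-D3(BJ)/def2-SVP, 17.6 kcal/mol at B3LYP/def2-SVP and 16.5 kcal/mol at ωB97X-D/def2-TZVP.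

B: What about the energy between the two sides of the step?

A: The calculation has a 5.5 kcal/mol reaction energy in electronic energy between the separate, relaxed molecules of the two sides at B3LYP-D3(BJ)/def2-SVP in the gas phase. Next comes a 6.4 kcal/mol reaction energy in electronic energy between the separate, relaxed molecules of the two sides at B3LYP/def2-SVP//B3LYP-D3(BJ)/def2-SVP in the gas phase. The remaining entry is a 5.3 kcal/mol reaction energy in electronic energy between the separate, relaxed molecules of the two sides at ωB97X-D/def2-TZVP//B3LYP-D3(BJ)/def2-SVP in the gas phase.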